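A: `O[C@@H:10]1CN=C[O:12][CH2:7]1>>O[CH2:10]C/N=C\[O+:12]=[CH-:7]` is the first reaction, and `C[N:8]1C[CH:5]=[C:6](O)[C:13]1=[O:1]>>C[N:8]1C[CH:5]1[C:6](O)=[C:13]=[O:1]` is the second reaction. Do their barriers keep their order and their distance from each other on the way from electronic energy to free energy?

B: Structures come ahead of energies. What is the starting molecule of the first reaction?

A: It is `O[C@@H:10]1CN=C[O:12][CH2:7]1`. The molecule is a ring of six atoms: four carbons, one nitrogen and one oxygen. The nitrogen is doubly bonded to the carbon that stands between it and the ring oxygen O12. C10 carries a hydroxyl group and one hydrogen, and it is drawn as a stereocentre. C7 is the methylene carbon between C10 and O12, and H7 is one of its two hydrogens.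

B: Which bonds change?

A: C10-C7 breaks, and the ring opens there. C7-H7 breaks and C10-H7 forms: H7 moves from C7 to its neighbour C10. C7-O12 rises to a double bond.

B: What is there at the end?

A: The product `O[CH2:10]C/N=C\[O+:12]=[CH-:7]` is an open chain. C10 now carries two hydrogens and the hydroxyl group, and its stereo mark is gone. C7 keeps one hydrogen and bears a formal negative charge, while O12 bears a formal positive charge. The carbon-nitrogen double bond is kept.

B: And the shape of the saddle point?

A: Three of the four named atoms, H7, C7 and C10, form a ring at the transition state. C7-O12, which rises to a double bond, lies outside it.

B: Now the second reaction.

A: It starts from `C[N:8]1C[CH:5]=[C:6](O)[C:13]1=[O:1]`. This molecule is a ring of five atoms, four carbons and one nitrogen. N8 carries a methyl group and is bonded to the carbonyl carbon C13, whose oxygen is O1: an amide within the ring. C6 carries a hydroxyl group and is doubly bonded to C5. A methylene carbon joins C5 to N8.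

B: The changes?

A: N8-C13 breaks and N8-C5 forms. C6-C5 drops to a single bond, and C13-C6 rises to a double bond. O1 is doubly bonded to C13 in both drawings.

B: So the nitrogen changes its partner. What results?

A: The result is `C[N:8]1C[CH:5]1[C:6](O)=[C:13]=[O:1]`. It holds a ring of three atoms, one nitrogen and two carbons. N8 and C5 belong to that ring. Outside it, C6 still carries the hydroxyl group, and C6, C13 and O1 stand in a row joined by two double bonds. Four of the five named atoms, N8, C5, C6 and C13, form a ring at the transition state, and O1 stands outside it.

B: Where are the two alike, read off the drawings?

A: Each reactant is a ring with a nitrogen in it and a hydroxyl group on a ring carbon. Each reaction opens that ring. In each, a bond that changes lies outside the ring of the transition state, though in the second reaction that bond, C13-O1, changes only in its computed order.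

B: And where do they part?

A: One ring holds an oxygen as well as the nitrogen, the other holds a carbonyl group. One product is an open chain with two formal charges. The other product has a new ring and no formal charge. Two bonds break and one forms in the one case; one breaks and one forms in the other. On hydrogen and on the count of molecules, one or more of the bonds that form or break in the first reaction end at a hydrogen atom, in the second reaction none does; both start from one molecule and end as one.

B: From where are the energies counted, and with which method?

A: The level is ωB97M-V/def2-TZVP on geometries from B3LYP-D3(BJ)/def2-SVP in the gas phase throughout; each barrier is counted from the minimum at the reactant end of the path. Temperature 298.15 K; zero-point and thermal terms from the frequencies at B3LYP-D3(BJ)/def2-SVP.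

B: Then the five kinds of energy, reaction by reaction.

A: The barrier of the first reaction, kind by kind, in kcal/mol: 93.5 (electronic energy), 88.8 (with zero-point energy), 88.8 (enthalpy), 89.0 (free energy, harmonic, 1 atm), 88.9 (free energy, low modes after Grimme, 1 M). For the second reaction, in kcal/mol: 98.1 in electronic energy, 94.8 with zero-point energy, 95.3 as an enthalpy, 93.9 as a free energy (harmonic, 1 atm), 94.3 as a free energy (low modes after Grimme, 1 M).

B: What does the zero-point energy do to each?

A: In the calculation, adding zero-point energy moves the first reaction's barrier by -4.7 kcal/mol and the second reaction's by -3.3 kcal/mol: the first reaction's step is the lower by 1.4 kcal/mol.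

B: And the step from enthalpy to free energy?

A: There, going from enthalpy to free energy (harmonic, 1 atm) moves the first reaction's barrier by +0.2 kcal/mol and the second reaction's by -1.4 kcal/mol: the first reaction's step is the higher by 1.6 kcal/mol.

B: How do the two zero-point steps stand among other computed reactions of their own kind?

A: Against its own kind, the first reaction's zero-point step, -4.7 kcal/mol, lies between the first and the last tenth of the 2,900 computed reactions from one molecule with a hydrogen among the atoms whose bonds form or break: median -3.7 kcal/mol, first and last tenth -5.5 kcal/mol and -2.6 kcal/mol. -3.3 kcal/mol is the second reaction's zero-point step; the 4,051 computed reactions from one molecule with no hydrogen among the atoms whose bonds form or break have a median of -1.8 kcal/mol, with the first tenth at -3.3 kcal/mol and the last at -0.8 kcal/mol: it lies between the two tenths.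

B: What of the standard state?

A: A move of the standard state from 1 atm to 1 M changes neither free-energy barrier: one species goes in and one saddle point comes out in each reaction.

B: Back to the opening question, then.

A: From one end of the ladder to the other, counted as the first reaction's barrier less the second's, the gap is -4.6 kcal/mol in electronic energy and -5.4 kcal/mol in free energy (low modes after Grimme, 1 M): it has moved by less than 1.0 kcal/mol.

B: How does this pair stand among pairs of its kind in the zero-point step?

A: For this pair, the zero-point step is the lower where a hydrogen is among the atoms whose bonds form or break, as in 81 of 100 pairs of this kind.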